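`N#CC[N:5]=[N+:9]=[N-:4].C[C:6]#[C:3]Cc1ccccc1`

What does exchanging the benzyl group on C3 of the alkyne for a 1,3-dioxolan-2-yl group do to the barrier of this azide-alkyne ring closure and to its transition state?

The reaction as drawn for the benzyl member is `N#CC[N:5]=[N+:9]=[N-:4].C[C:6]#[C:3]Cc1ccccc1>>C[c:6]1[n:5](CC#N)[n:9][n:4][c:3]1Cc1ccccc1`. N5 of the azide carries the cyanomethyl group, C6 of the alkyne carries a methyl group, and C3 carries the benzyl group through its methylene carbon. In the partner of the other member, `C[C:6]#[C:3]C1OCCO1`, C3 carries the ring carbon of the 1,3-dioxolan-2-yl group, and that ring carbon bears two oxygens. The azide and the methyl group on C6 are common to both members. The change sits directly on C3, an atom that gains a bond: N4-C3 forms, and N5-C6 forms in the same step.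

The forecaster reasoned that the cyanomethyl group would make the azide a relatively electron-poor dipole. The forecaster thought that the filled alkyne orbital would donate into the empty azide orbital. The two oxygens of the 1,3-dioxolan-2-yl group should pull density out of the alkyne and lower its frontier orbitals. The forecaster assumed that the benzyl group would be nearly neutral and that it would leave the alkyne less activated. The forecaster concluded that the 1,3-dioxolan-2-yl member would have the lower barrier, and that a gap of a definite size would separate the two.

Unless something else is named, barriers are counted from the complex of the two partners and given in electronic energy, in the gas phase, at ωB97M-V/def2-TZVP//B3LYP-D3(BJ)/def2-SVP. As for the order of the two members, the blind forecast that the 1,3-dioxolan-2-yl member would have the lower barrier does not hold: the barrier in electronic energy above the complex of the two partners at ωB97M-V/def2-TZVP//B3LYP-D3(BJ)/def2-SVP in the gas phase for the benzyl member, 23.2 kcal/mol, is lower than that for the 1,3-dioxolan-2-yl member, 24.6 kcal/mol. The blind forecast of 1.2 kcal/mol for the gap by which the 1,3-dioxolan-2-yl member would lie below the other, both barriers taken in electronic energy above the complex of the two partners at ωB97M-V/def2-TZVP//B3LYP-D3(BJ)/def2-SVP in the gas phase, came out 2.6 kcal/mol too large. Read from the benzyl member to the other, the barrier in electronic energy above the complex of the two partners at ωB97M-V/def2-TZVP//B3LYP-D3(BJ)/def2-SVP in the gas phase of the 1,3-dioxolan-2-yl member lies 1.4 kcal/mol above that of the benzyl member.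

Next come the two transition states. Bond orders are Wiberg bond orders in the IAO basis, at B3LYP-D3(BJ)/def2-SVP. The bond to look at is N4-C3, which forms at the carbon bearing the changed group; N5-C6 forms at the carbon bearing the methyl group. N4-C3 and N5-C6 are about equally far along at the transition state of the benzyl member, and at the transition state of the 1,3-dioxolan-2-yl member, N4-C3 and N5-C6 are about equally far along. On the position along the path, the transition state is early in both members. Set side by side, the two members are about the same in the mean share of their change in bond order that the two forming bonds have made, the share of its change in bond order that N5-C6 has made, the share of its change in bond order that N4-C3 has made and the synchronicity, all at the transition state.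

At the end of the path stands the closed ring, and the reaction energy in electronic energy between the minima at the two ends of the path at ωB97M-V/def2-TZVP//B3LYP-D3(BJ)/def2-SVP in the gas phase for the benzyl member, -71.2 kcal/mol, and that for the 1,3-dioxolan-2-yl member, -70.9 kcal/mol, are about the same.

The benzyl member also shows a barrier of 19.1 kcal/mol in electronic energy above the complex of the two partners at B3LYP-D3(BJ)/def2-SVP in the gas phase for the benzyl member. The 1,3-dioxolan-2-yl member shows a barrier of 21.1 kcal/mol in electronic energy above the complex of the two partners at B3LYP-D3(BJ)/def2-SVP in the gas phase for the 1,3-dioxolan-2-yl member.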